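Problem. A single molecule rearranges: `C/[CH:3]=[C:8](/O)[C:2](O)(O)[CH:9]=O>>C[C@H:3]([CH:9]=O)[C:8](O)=[C:2](O)O`. How high is the barrier, and what is the reaction energy? The convention for the answer: unless something else is named, an energy here is an electronic energy at B3LYP-D3/TZVP in the gas phase, and a barrier is counted from the reactant as the data set optimised it on its own. The energies are the RGD1 data set's own, at B3LYP-D3/TZVP; the set assigned the saddle point to this reaction with a trained classifier and reports no path followed from it at a DFT level; bond orders and charges are ours, at B3LYP-D3(BJ)/def2-SVP on the data set's geometries.

Solution. What has to be known first is which bonds change, and that can be read off the drawn structures. In the reactant `C/[CH:3]=[C:8](/O)[C:2](O)(O)[CH:9]=O` the formyl carbon C9 is bonded to C2, the carbon that bears two hydroxyl groups. In the product `C[C@H:3]([CH:9]=O)[C:8](O)=[C:2](O)O` the same formyl carbon is bonded to C3, the carbon that bears the methyl group. So C9-C3 forms and C2-C9 breaks. In the drawings C8-C3 drops to a single bond and C2-C8 rises to a double bond. C8 keeps its hydroxyl group on both sides.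

What kind of transition state does this ask for? The reacting atoms are C9, C2, C8 and C3, and they form a ring of four atoms.

How would one judge this from the structures alone? The forecaster reasoned that the hydroxyl group on C8 pushes electron density toward C3. It reasoned that C9 could be reached by C3 only in a compact arrangement, with C9 bridged between C2 and C3. The forecaster thought that the oxygen lone pairs on C2 and C8 would steady the losing side, and that the carbonyl oxygen on C9 would take up density from C3. The forecaster expected both partial bonds to be stretched to about the same degree. It guessed that the forming bond would be slightly the longer of the two, because it thought the enol carbon a weaker nucleophile than the leaving side is a donor. The forecaster assumed that the four-centre geometry would cost energy even with the help of the oxygen atoms.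

Where does C9 stand at the saddle point? The calculation gives C9-C3 at 1.91 Å and C2-C9 at 1.87 Å at the transition state. On the forming bond: the forecast of 2.15 Å for C9-C3 came out 0.24 Å too long. On the breaking bond: the forecast of 2.05 Å for C2-C9 came out 0.18 Å too long.

A distance alone does not say how much bond there is, and a second yardstick is needed. Its definition: bond orders are Wiberg bond orders in the IAO basis and charges are IAO charges, at B3LYP-D3(BJ)/def2-SVP on the data set's geometries. By it the calculation finds C9-C3 with a bond order of 0.53 at the transition state and C2-C9 with a bond order of 0.51. What of the two bonds in the backbone? There the calculation gives C2-C8 with a bond order of 1.08 and C8-C3 with a bond order of 1.19. How far has each bond to C9 come? Here C9-C3 has made 54% of its change in bond order, and C2-C9 has made 45% of its change in bond order. As for the place of the saddle point between the two sides, the saddle point is central.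

How high, then, is the climb? The calculation gives a barrier of 47.9 kcal/mol in electronic energy at B3LYP-D3/TZVP in the gas phase (above the reactant as the data set optimised it on its own). On the height: the blind forecast of 30.0 kcal/mol for the barrier in electronic energy at B3LYP-D3/TZVP in the gas phase (above the reactant as the data set optimised it on its own) came out 17.9 kcal/mol too low.

What remains is the balance between the two sides. For it the calculation gives a reaction energy of -4.4 kcal/mol in electronic energy at B3LYP-D3/TZVP in the gas phase (between the molecules of the two sides, each as the data set optimised it on its own). For the back reaction it gives a 52.3 kcal/mol reverse barrier in electronic energy at B3LYP-D3/TZVP in the gas phase (above the product as the data set optimised it on its own).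

Answer: a barrier of 47.9 kcal/mol in electronic energy at B3LYP-D3/TZVP in the gas phase (above the reactant as the data set optimised it on its own); a reaction energy of -4.4 kcal/mol in electronic energy at B3LYP-D3/TZVP in the gas phase (between the molecules of the two sides, each as the data set optimised it on its own).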